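Look at this step with me, and keep your eye on the atoms that carry numbers: `N#CC[C:8]#[N+:9][S-:1].CC[C:6](C=O)=[CH2:5]>>CC[C@:6]1(C=O)[C:8](CC#N)=[N:9][S:1][CH2:5]1`. The forecaster thought that the aldehyde on the alkene would pull density away from the methylene end, C5.

The step drawn here, read from left to right, is a 1,3-dipolar cycloaddition of a nitrile sulfide to an alkene.

Partner A is `N#CC[C:8]#[N+:9][S-:1]`, which bears S1, C8 and N9, and partner B is `[CH2:5]=[C:6](C=O)CC`, which bears C5 and C6. What can you read straight off the drawing? In partner A, S1 is bonded to N9, N9 is bonded to C8, and C8 bears the cyanomethyl group. In partner B, C5 is the methylene end of the double bond, and C6 bears the ethyl group and the aldehyde. Two bonds form, C8-C6 and S1-C5. The product as drawn holds a five-membered ring made of one sulfur, one nitrogen and three carbons. Its quaternary carbon carries the ethyl group and the aldehyde.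

Now put yourself in the forecaster's place, with nothing but these structures. What lengths should the new bonds have at the transition state? The forecaster expected a long S1-C5 contact because sulfur is large and soft. It reasoned that C8-C6 would also stay long because that bond closes onto a doubly substituted carbon. And how high should the barrier be? The forecaster assumed that the dipole would be reactive and high in energy, and that the alkene would be activated. It reasoned that bringing two molecules together should add to the free energy of activation. Where on the path should the transition state lie? The forecaster judged that both bonds would still be long and that both partners would be only modestly distorted. It concluded that the transition state would be central.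

Now let us turn to the calculation, and begin with the geometry. The optimised saddle point has C8-C6 measuring 2.35 Å at the transition state. The forecast of 2.32 Å for C8-C6 came out 0.03 Å too short, which counts as a hit. What about the sulfur end? Here the same structure has S1-C5 measuring 2.54 Å. The forecast of 2.50 Å for S1-C5 came out 0.04 Å too short, which counts as a hit. The new ring then carries C8-C6 measuring 1.55 Å at the product end of the path and S1-C5 measuring 1.85 Å.

Next, you need the energies, and they come with a convention: energies are given in free energy (low modes after Grimme, 1 M) at B3LYP-D3(BJ)/def2-TZVP//B3LYP-D3(BJ)/def2-SVP in the gas phase, unless something else is named, and a barrier is counted from the separated molecules. How high is the climb? The calculation gives a barrier in free energy (low modes after Grimme, 1 M) above the separated molecules at B3LYP-D3(BJ)/def2-TZVP//B3LYP-D3(BJ)/def2-SVP in the gas phase that comes to 12.4 kcal/mol. The blind forecast of 21.0 kcal/mol for the barrier in free energy (low modes after Grimme, 1 M) above the separated molecules at B3LYP-D3(BJ)/def2-TZVP//B3LYP-D3(BJ)/def2-SVP in the gas phase came out 8.6 kcal/mol too high.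

What does it cost to bring the two molecules into the geometry of the saddle point? The electronic distortion energy of partner A at B3LYP-D3(BJ)/def2-SVP in the gas phase, 14.1 kcal/mol, is larger than that of partner B, 5.9 kcal/mol. Against these costs the computed structure sets an electronic interaction energy of -23.3 kcal/mol between the two distorted partners at the transition state at B3LYP-D3(BJ)/def2-SVP in the gas phase. Which orbital pairing has the narrower gap? The gap from the HOMO of partner A to the LUMO of partner B at B3LYP-D3(BJ)/def2-SVP, 4.5 eV, is smaller than the gap from the HOMO of partner B to the LUMO of partner A at B3LYP-D3(BJ)/def2-SVP, 5.9 eV. And where does the whole step end? Past the saddle point comes a -25.1 kcal/mol reaction energy in free energy (low modes after Grimme, 1 M) between the separate, relaxed molecules of the two sides at B3LYP-D3(BJ)/def2-TZVP//B3LYP-D3(BJ)/def2-SVP in the gas phase.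

One question remains: how far have the bonds come at the saddle point? You need one more convention for that: bond orders are Wiberg bond orders in the IAO basis and charges are IAO charges, at B3LYP-D3(BJ)/def2-SVP. Take the two forming bonds, and you find C8-C6 with a bond order of 0.22 at the transition state and S1-C5 with a bond order of 0.36. The two bonds that change in order appear as C8-N9 with a bond order of 2.20 and C6-C5 with a bond order of 1.50. Follow S1 along the path and you meet S1 with a charge of -0.07 e at the reactant end of the path, then S1 with a charge of 0.10 e at the transition state. C8-C6 has covered 23% of the way to its product bond order, and S1-C5 has covered 35% of the way to its product bond order. On average the two forming bonds stand at 29% of their change in bond order. The computed structure has a synchronicity of 0.80 at the transition state, and along the path the bonds change in one stage. As for the place of this saddle point on the path, the blind forecast that the transition state would be central does not hold: this is an early transition state. For steps of this kind the more reliable ωB97M-V/def2-TZVP puts the reaction energy about 11 kcal/mol lower than B3LYP-D3(BJ)/def2-TZVP does, which would make it about -36 kcal/mol in free energy for this step.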